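`O=[C:4]=[C:6](F)F.C[C:8]#[C:7]C1CCC1`

The bonds to be made are C6-C7 and C4-C8, in the step `O=[C:4]=[C:6](F)F.C[C:8]#[C:7]C1CCC1>>C[C:8]1=[C:7](C2CCC2)[C:6](F)(F)[C:4]1=O`. In the same step C6-C4 drops to a single bond, and C8-C7, a triple bond as drawn, drops to a double bond. As drawn, from left to right, this step is a [2+2] cycloaddition of a ketene with an alkyne to a cyclobutenone.

Partner A is `O=[C:4]=[C:6](F)F`, which bears C4 and C6, and partner B is `C[C:8]#[C:7]C1CCC1`, which bears C7 and C8. C4 carries the oxygen and C6 the two fluorines, while C7 bears the cyclobutyl ring and C8 the methyl group. The ends of one drawn multiple bond meet the ends of the other, so a ring closes. Do the two new bonds grow at one pace, or does one of them run ahead? Which partner gives electrons? What does it cost to bend each partner into shape, and how high is the barrier?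

Start with the geometry of the saddle point, the structure with a single imaginary frequency of 285i cm-1. The optimised structure has 2.74 Å for C6-C7 and 1.94 Å for C4-C8 at the transition state. For scale, the finished ring has C6-C7 at 1.52 Å at the product end of the path and C4-C8 at 1.49 Å.

How far has each bond come in electronic terms? By bond order is meant the Wiberg bond order in the IAO basis, by charge the IAO charge, at B3LYP-D3(BJ)/def2-SVP. C6-C7 has covered 7% of the way to its product bond order at the transition state, and C4-C8 has covered 33% of the way to its product bond order. The motion through the saddle point tells the same kind of thing from another side: C4-C8 makes up 96% of the stretching of the two forming bonds in the imaginary mode. What about the order of events along the whole path? Along the path C4-C8 changes before C6-C7. The path runs in two stages through a single transition state, with no minimum between them.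

And the two drawn multiple bonds? At the saddle point the calculation has a bond order of 1.49 for C6-C4 at the transition state and a bond order of 2.36 for C8-C7.

Where between reactant and product does this structure lie? The saddle point is early, and the two forming bonds have made 20% of their change in bond order on average at the transition state.

Now the question of the electrons. In the calculation, partner B has given up 0.28 e of charge at the transition state, and partner A has taken up 0.28 e of charge at the transition state. On the receiving side, C4 holds 0.33 e on C4 at the reactant end of the path and 0.26 e on C4 at the transition state.

What is the price of bending the two molecules into this shape? The level is ωB97M-V/def2-TZVP//B3LYP-D3(BJ)/def2-SVP in the gas phase, the energies are given in electronic energy and a barrier is counted from the separated molecules, unless something else is named. The electronic distortion energy of partner A at B3LYP-D3(BJ)/def2-SVP in the gas phase, 15.9 kcal/mol, is larger than that of partner B, 3.1 kcal/mol. Set against that cost is an electronic interaction energy of -20.8 kcal/mol between the two distorted partners at the transition state at B3LYP-D3(BJ)/def2-SVP in the gas phase.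

How high, then, is the climb from the separated partners? The calculation gives a barrier of 2.0 kcal/mol at ωB97M-V/def2-TZVP//B3LYP-D3(BJ)/def2-SVP in the gas phase, in electronic energy, above the separated molecules.

Where does the step end, once the ring has closed? It ends at a -75.8 kcal/mol reaction energy at ωB97M-V/def2-TZVP//B3LYP-D3(BJ)/def2-SVP in the gas phase, in electronic energy, between the separate, relaxed molecules of the two sides.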